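Let us start at the board with what the drawing itself gives us. On the left we have the ring molecule, `O=C1CC[N+:6](=[CH2:1])[N-:5]1`, and on the right the alkyne, `C[C:4]#[C:9]Br`. In the ring, N5 carries the negative formal charge and sits directly beside the ring carbonyl. Its neighbour N6 carries the positive formal charge and is double bonded to C1, a bare methylene. On the alkyne, C9 carries the bromine and C4 carries the methyl group, and these two carbons share the triple bond.

The reacting ends of the ring molecule are C1 and N5, and the alkyne offers C4 and C9. We can pair them in two ways, and each pairing is a path. The bromo-bearing carbon at nitrogen path is drawn as `O=C1CC[N+:6](=[CH2:1])[N-:5]1.C[C:4]#[C:9]Br>>C[C:4]1=[C:9](Br)[N:5]2C(=O)CC[N:6]2[CH2:1]1`. Here C1-C4 forms and N5-C9 forms, and the bromine stays on a carbon now bonded to nitrogen. At its transition state the reacting atoms form a ring of five atoms. The bromo-bearing carbon at carbon path is drawn as `O=C1CC[N+:6](=[CH2:1])[N-:5]1.C[C:4]#[C:9]Br>>C[C:4]1=[C:9](Br)[CH2:1][N:6]2CCC(=O)[N:5]21`. Here C1-C9 forms and N5-C4 forms, and the bromine stays on a carbon now bonded to the methylene. On both paths, C1-N6 drops to a single bond, and the triple bond between C4 and C9 becomes a double bond.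

Let us put up what a forecaster who saw the structures alone would say. The forecaster reasoned that the lone pair on N5 would be partly delocalized into the ring carbonyl. It reasoned that this would leave N5 less nucleophilic, and that C1 would be the most exposed atom of that molecule. The forecaster thought that the methyl group would make C4 somewhat electron rich. It argued that bromine would leave C9 the electron-poor carbon of the alkyne. The forecaster argued that the natural match would pair C9 with C1 and C4 with N5, but as a polarity argument this is mistaken, since an electron-poor carbon would match N5, which is still the nucleophilic end of the ring molecule. It thought that the new bond from N5 to C4 would be stabilized by conjugation with the methyl-substituted double bond. The forecaster reasoned that bringing C9 toward N5 would force bromine into the region of the ring carbonyl, and that bringing it toward C1 would cost little. The forecaster expected that the bromo-bearing carbon at carbon path would have the lower barrier, and it guessed a size for the gap as well.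

Unless something else is named, barriers are counted from the separated molecules and given in electronic energy, in the gas phase, at ωB97M-V/def2-TZVP//B3LYP-D3(BJ)/def2-SVP. The blind forecast that the bromo-bearing carbon at carbon path would have the lower barrier holds: the barrier in electronic energy above the separated molecules at ωB97M-V/def2-TZVP//B3LYP-D3(BJ)/def2-SVP in the gas phase on the bromo-bearing carbon at nitrogen path, 12.6 kcal/mol, is higher than that on the bromo-bearing carbon at carbon path, 8.6 kcal/mol. On the size of the gap, the blind forecast of 2.5 kcal/mol for the gap by which the bromo-bearing carbon at carbon path would lie below the other, both barriers taken in electronic energy above the separated molecules at ωB97M-V/def2-TZVP//B3LYP-D3(BJ)/def2-SVP in the gas phase, came out 1.5 kcal/mol too small, which counts as a hit.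

Now we mark both heights on the board and draw the arrow between them: the barrier in electronic energy above the separated molecules at ωB97M-V/def2-TZVP//B3LYP-D3(BJ)/def2-SVP in the gas phase of the bromo-bearing carbon at carbon path lies 4.0 kcal/mol below that of the bromo-bearing carbon at nitrogen path. The bromo-bearing carbon at carbon path is favoured over the bromo-bearing carbon at nitrogen path, of the paths computed.

Next we draw where each path ends, with `C[C:4]1=[C:9](Br)[N:5]2C(=O)CC[N:6]2[CH2:1]1` on one side and `C[C:4]1=[C:9](Br)[CH2:1][N:6]2CCC(=O)[N:5]12` on the other. Each of these has two fused rings and keeps a double bond between C4 and C9. Comparing the two ends of the paths, the reaction energy in electronic energy between the separate, relaxed molecules of the two sides at ωB97M-V/def2-TZVP//B3LYP-D3(BJ)/def2-SVP in the gas phase on the bromo-bearing carbon at carbon path, -64.7 kcal/mol, is lower than that on the bromo-bearing carbon at nitrogen path, -59.4 kcal/mol.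

Now we go back to the transition states themselves, and we need our terms for what we read there: the bond orders are of Wiberg's kind, in the IAO basis and the charges are IAO charges, at B3LYP-D3(BJ)/def2-SVP. On position along the path, the transition state is early in both paths. Looking at the forming bonds and the two dipole-side atoms, the two paths are about the same in the mean share of their change in bond order that the two forming bonds have made, the charge on C1 and the charge on N5, all at the transition state.

We turn next to the two alkyne carbons. On the left of the board we write a charge of -0.09 e on C4 at the transition state of the bromo-bearing carbon at nitrogen path and a charge of -0.18 e on C9. On the right we write a charge of -0.24 e on C9 at the transition state of the bromo-bearing carbon at carbon path and a charge of 0.01 e on C4.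

How do the two forming bonds stand relative to each other at each saddle point? The synchronicity at the transition state of the bromo-bearing carbon at carbon path, 0.72, is smaller than that at the transition state of the bromo-bearing carbon at nitrogen path, 0.79.

Turning to the level used for the geometries, the barrier in electronic energy above the separated molecules at B3LYP-D3(BJ)/def2-SVP in the gas phase on the bromo-bearing carbon at carbon path, 3.8 kcal/mol, is lower than that on the bromo-bearing carbon at nitrogen path, 8.1 kcal/mol.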